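Which end of the diene takes the carbonyl carbon of the aldehyde, and how much does endo versus exo count beside that choice?

The starting pair is `CC(=O)O/[CH:9]=[CH:4]/[CH:7]=[CH2:1]` and `Clc1ccccc1[CH:5]=[O:2]`. The acetoxy group stands on C9, the other diene end is the methylene carbon C1, and the aldehyde brings C5 and O2, with the chlorophenyl group on C5. Drawn for one of the paths, the reaction is `CC(=O)O/[CH:9]=[CH:4]/[CH:7]=[CH2:1].Clc1ccccc1[CH:5]=[O:2]>>CC(=O)O[C@@H:9]1[CH:4]=[CH:7][CH2:1][C@H:5](c2ccccc2Cl)[O:2]1`. Every path forms two bonds and closes a six-membered ring holding one oxygen. In the drawn products, C1-C7 drops to a single bond, C4-C9 drops to a single bond, C5-O2 drops to a single bond, and C7-C4 rises to a double bond.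

The fork lies in the pairing of the ends. On the two meta paths, C1-C5 forms and C9-O2 forms, and the acetoxy carbon ends up bonded to the ring oxygen. On the two ortho paths, C9-C5 forms and C1-O2 forms, and the acetoxy carbon ends up bonded to the carbon with the chlorophenyl group. Within a pair the bonds are the same and the paths go by the names endo and exo, with a ring of six reacting atoms at each transition state. The endo meta path gives `CC(=O)O[C@@H]1C=CC[C@H](c2ccccc2Cl)O1`, the exo ortho path gives `CC(=O)O[C@H]1C=CCO[C@@H]1c1ccccc1Cl`, the exo meta path gives `CC(=O)O[C@H]1C=CC[C@H](c2ccccc2Cl)O1`, and the endo ortho path gives `CC(=O)O[C@H]1C=CCO[C@H]1c1ccccc1Cl`.

Three things to settle. How far has each new bond come at the transition state? How high is each barrier? What goes along with the barrier across the four paths?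

Bonds come up for the reckoning now, and the charges are IAO charges and the bond orders are of Wiberg's kind, in the IAO basis, at B3LYP-D3(BJ)/def2-SVP. Taking the paths in turn, C1-C5 stands at 48% of its change in bond order at the transition state of the endo meta path, and C9-O2 stands at 34% of its change in bond order. Then C9-C5 stands at 41% of its change in bond order at the transition state of the exo ortho path, and C1-O2 stands at 48% of its change in bond order. Next, C1-C5 stands at 47% of its change in bond order at the transition state of the exo meta path, and C9-O2 stands at 39% of its change in bond order. In the remaining path, C9-C5 stands at 42% of its change in bond order at the transition state of the endo ortho path, and C1-O2 stands at 49% of its change in bond order. As for the place of the saddle point along the way, the transition state is central in all four paths.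

Now the heights. For all energies here, unless something else is named, barriers are counted from the separated molecules and given in electronic energy, in the gas phase, at ωB97M-V/def2-TZVP//B3LYP-D3(BJ)/def2-SVP. The four paths line up in rising order of the barrier in electronic energy above the separated molecules at ωB97M-V/def2-TZVP//B3LYP-D3(BJ)/def2-SVP in the gas phase: the endo meta path, 17.9 kcal/mol, and the exo meta path, 18.9 kcal/mol, about the same; the endo ortho path, 23.1 kcal/mol; the exo ortho path, 24.7 kcal/mol. Inside the meta pair, the barrier in electronic energy above the separated molecules at ωB97M-V/def2-TZVP//B3LYP-D3(BJ)/def2-SVP in the gas phase of the exo meta path and that of the endo meta path lie 1.0 kcal/mol apart, which counts as about the same. For these two, the endo meta path and the exo meta path lie too close to name a winner. Across the pairs, the barrier in electronic energy above the separated molecules at ωB97M-V/def2-TZVP//B3LYP-D3(BJ)/def2-SVP in the gas phase of the endo ortho path lies 5.2 kcal/mol above that of the endo meta path. Likewise, the barrier in electronic energy above the separated molecules at ωB97M-V/def2-TZVP//B3LYP-D3(BJ)/def2-SVP in the gas phase of the exo ortho path lies 6.8 kcal/mol above that of the endo meta path.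

What do the reacting atoms carry at the saddle point? The meta structure shows a charge of -0.29 e on C1 at the transition state of the endo meta path and a charge of 0.19 e on C9. Its ortho counterpart shows a charge of 0.03 e on C9 at the transition state of the endo ortho path and a charge of -0.11 e on C1. On the oxygen, the four paths line up in rising order of the charge on O2 at the transition state: the endo meta path, -0.47 e, and the exo meta path, -0.46 e, about the same; the exo ortho path, -0.42 e, and the endo ortho path, -0.41 e, about the same.

Does the charge on O2 go along with the barrier?

Among the four paths, in every pair that differs in both, the lower barrier in electronic energy above the separated molecules at ωB97M-V/def2-TZVP//B3LYP-D3(BJ)/def2-SVP in the gas phase goes with the more negative charge on O2 at the transition state; in one further pair the barrier differs though that charge does not.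

Now the reaction energies. The calculation gives a reaction energy on the endo meta path of -29.5 kcal/mol in electronic energy between the separate, relaxed molecules of the two sides at ωB97M-V/def2-TZVP//B3LYP-D3(BJ)/def2-SVP in the gas phase. Next comes a reaction energy on the exo ortho path of -25.7 kcal/mol in electronic energy between the separate, relaxed molecules of the two sides at ωB97M-V/def2-TZVP//B3LYP-D3(BJ)/def2-SVP in the gas phase. Then comes a reaction energy on the exo meta path of -32.2 kcal/mol in electronic energy between the separate, relaxed molecules of the two sides at ωB97M-V/def2-TZVP//B3LYP-D3(BJ)/def2-SVP in the gas phase. And there is a reaction energy on the endo ortho path of -26.7 kcal/mol in electronic energy between the separate, relaxed molecules of the two sides at ωB97M-V/def2-TZVP//B3LYP-D3(BJ)/def2-SVP in the gas phase.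

Does the reaction energy go along with the barrier?

Among the four paths, in every pair that differs in both, the lower barrier in electronic energy above the separated molecules at ωB97M-V/def2-TZVP//B3LYP-D3(BJ)/def2-SVP in the gas phase goes with the lower reaction energy between the separate, relaxed molecules of the two sides; in one further pair the barrier differs though the reaction energy does not.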